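Question: how does `COCC(N)=O` break apart into `[CH-]=[O+]C` and `NC=O`, and what does the passage cost?

The labelled reaction is `C[O:7][CH2:6][C:2](N)=O>>C[O+:7]=[CH-:6].N[CH:2]=O`. C6 is a methylene carbon that stands between the methoxy oxygen O7 and the amide carbon C2. C2 carries the carbonyl oxygen and the amino group. H6 is one of the two hydrogens on C6. Three bonds change as drawn. C6-C2 breaks. C6-H6 breaks. C2-H6 forms. In the product C6 keeps a single hydrogen and its link to O7, drawn with a formal negative charge on C6 and a formal positive charge on O7, and C2 has become the formyl carbon of the second fragment. C6, C2 and H6 make up a ring of three atoms at the transition state.

What would one expect from the structures alone? The forecaster reasoned that two bonds are given up for one new bond, so that the step should cost a great deal of energy. It reasoned that the lone pair on O7 should steady the divalent C6, and that the return of the fragments to the reactant should cost only a small extra climb. The forecaster concluded that the barrier should stand somewhat above the energy of the separated fragments. The forecaster expected a transition state that looks like the fragments, with H6 bridging toward C2. The forecaster pictured the reverse reaction as starting with the taking of a hydrogen and ending with the closing of the carbon-carbon bond. From this it inferred that H6 should leave C6 before it is bound to C2, and that the path should show two stages around a single transition state.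

Now the path itself, from the reactant end. Two conventions come beforehand: barriers are counted from the minimum at the reactant end of the path; unless something else is named they are given in electronic energy, in the gas phase, at B3LYP-D3(BJ)/def2-SVP; by bond order is meant the Wiberg bond order in the IAO basis.

Where do the three atoms of the ring stand at the start of the stretch, and what has been paid there? The calculation gives this answer: 2% into the stretch of the path in which the bonds change, the electronic energy at B3LYP-D3(BJ)/def2-SVP in the gas phase stands at 35.8 kcal/mol above the minimum at the reactant end of the path; C2-H6 is 1.75 Å long (bond order 0.05), C6-H6 is 1.14 Å long (0.87), C6-C2 is 1.63 Å long (0.89).

The next thing to ask is where the top of the path lies. According to the calculation, the transition state comes at 52% of the stretch of the path in which the bonds change. On its character: the blind forecast that the transition state would be late holds: judged by how far the bond changes have come, the transition state is late.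

How high is that top? The calculation gives a barrier of 89.1 kcal/mol in electronic energy above the minimum at the reactant end of the path at B3LYP-D3(BJ)/def2-SVP in the gas phase. A second functional on the same geometries gives a barrier of 90.3 kcal/mol in electronic energy above the minimum at the reactant end of the path at ωB97M-V/def2-TZVP//B3LYP-D3(BJ)/def2-SVP in the gas phase. On the height: the blind forecast of 68.0 kcal/mol for the barrier in electronic energy above the minimum at the reactant end of the path at B3LYP-D3(BJ)/def2-SVP in the gas phase came out 21.1 kcal/mol too low.

How do the bonds share the way? For the two bonds to H6 the calculation shows that C6-H6 reaches half of its change at 31% of the stretch of the path in which the bonds change, and that C2-H6 reaches half of its change at 32% of that stretch. For the carbon-carbon bond, C6-C2 reaches half of its change at 46% of that stretch. The forecaster's picture of the reverse reaction therefore does not hold: in that direction the carbon-carbon bond leads and the hydrogen follows. On the sequence: the blind forecast that C6-H6 would change before C2-H6 along the path stays open: the calculation does not settle it. On the form of the path: the forecast that the path would run in two stages does not hold: the path has a single stage.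

What remains is the product end, where the thing to look at is the distance between C6 and the new formyl group and the energy that is left. There the calculation finds that 99% into the stretch of the path in which the bonds change, the electronic energy at B3LYP-D3(BJ)/def2-SVP in the gas phase stands at 83.4 kcal/mol above the minimum at the reactant end of the path; C2-H6 is 1.13 Å long (bond order 0.86), C6-H6 is 2.20 Å long (0.03), C6-C2 is 2.48 Å long (0.08).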